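This discussion sets the first reaction, `C1OC[C@@H:7]([OH:2])[CH2:8]1>>C(OC[CH:7]=[O:2])[CH3:8]`, beside the second reaction, `[H]/[N:13]=[C:1]1\[C:3](=C)O[CH:4]=[C:6]1C>>C=[C:3]1O[CH:4]1[C:6](C)=[C:1]=[NH:13]`. Both drawings open on a five-membered ring with an oxygen atom in it, and that ring is absent from both products. Read from the structures alone, each arrow describes its own rearrangement of atoms, and each receives its own account.

The first reaction starts from a tetrahydrofuran: four carbons and an oxygen in the ring, every ring bond drawn single, and a hydroxyl group on C7. In that hydroxyl group O2 is the oxygen and H2 the hydrogen. C8 is the ring methylene carbon beside C7, and the remaining hydrogens sit on the ring carbons. Two bonds break, O2-H2 and C7-C8, and one forms, C8-H2. H2 passes from oxygen to carbon, and the ring opens at C7-C8. O2-C7 rises to a double bond. At the end of the arrow the ring is gone. C8 is now the methyl carbon of an ethyl group on the former ring oxygen, which stands as an ether oxygen in an open chain. On the other side of that oxygen a methylene carbon leads to C7, the carbon of an aldehyde group. The stereocentre drawn at C7 has disappeared, and a carbonyl group stands in place of the hydroxyl group. In the calculation, the reacting atoms form a ring of four atoms at the saddle point. Each barrier is counted from the minimum at the reactant end of the path; all stand at ωB97M-V/def2-TZVP on geometries from B3LYP-D3(BJ)/def2-SVP in the gas phase. Zero-point and thermal terms come from a frequency calculation at B3LYP-D3(BJ)/def2-SVP, at 298.15 K. The first reaction's barrier in kcal/mol: electronic energy 88.1; with zero-point energy 82.6; enthalpy 82.6; free energy (harmonic, 1 atm) 82.6; free energy (low modes after Grimme, 1 M) 82.6.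

The second reaction starts from a five-membered ring of another kind, built from C1, C3, C4, C6 and an oxygen atom. C3 stands beside the ring oxygen and bears a methylidene group outside the ring. C1 bears the imine nitrogen N13, and N13 carries a hydrogen. C4 stands on the other side of the ring oxygen, carries a hydrogen and is drawn with a double bond to C6, and C6 bears a methyl group. The hydrogens of this molecule sit on the methylidene end, the methyl group, C4 and N13. One bond breaks, C3-C1, and one forms, C3-C4. The ring oxygen stays bonded to C3 and to C4, and a three-membered ring closes from these three atoms. C1-C6 rises to a double bond, and C6-C4 drops to a single bond. C1-N13 is drawn double on both sides of the arrow. At the end C1 stands between two double bonds, one to C6 and one to N13, in a ketenimine chain that hangs from C4. C3 keeps its methylidene group and C6 keeps its methyl group, and every hydrogen stands on the atom that carried it at the start. In the calculation, four of the five named atoms form a ring at the saddle point, and a bond that changes lies outside it. From electronic energy to free energy, the second reaction's barrier in kcal/mol reads 92.8 (electronic energy), 89.0 (zero-point energy added), 89.4 (enthalpy), 88.5 (free energy, harmonic, 1 atm), 88.6 (free energy, low modes after Grimme, 1 M). Moving the standard state from 1 atm to 1 M leaves both free-energy barriers as they are: in each reaction one species goes in and one saddle point comes out. Apart from the standard state, the last step moves the first reaction's barrier by 0.0 and the second's by +0.1 kcal/mol: the low modes' treatment after Grimme.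

Laid side by side, the two drawings share three features. Each reactant is a five-membered ring holding an oxygen atom, and in each a carbon-carbon bond of that ring breaks. In each, the carbon that gives up that ring bond ends with a new double bond. Beyond these features the drawings part in many ways. The ring of the first reaction is saturated and carries a hydroxyl group; the ring of the second reaction carries an imine, a methylidene group, a methyl group and a ring double bond. The first reaction holds carbon, oxygen and hydrogen alone, and the second reaction holds nitrogen as well. The first product is an open chain with an ether and an aldehyde group; the second product keeps a three-membered ring and ends in a ketenimine chain. For the pair as chosen in the calculations, one or more of the bonds that form or break in the first reaction end at a hydrogen atom, in the second reaction none does; both start from one molecule and end as one; the two are paired because their electronic barriers lie within 5.0 kcal/mol, their heavy atoms within three, they share no molecule and are not of one class. The second reaction's barrier is the higher in both: by 4.7 kcal/mol in electronic energy and by 6.0 kcal/mol in free energy (low modes after Grimme, 1 M), a gap wider by 1.3 kcal/mol. Step by step, the first reaction's barrier less the second's changes by -1.7 with zero-point energy, by -0.4 on the way to enthalpy, by +0.9 on the way to free energy and by -0.1 kcal/mol in the last step; a plus raises the first reaction's barrier against the second's. Of the four steps zero-point energy moves the gap most; in 74 of every 100 pairs of this kind (a hydrogen at the changing bonds in one reaction alone; both from one molecule to one) chosen as this one is, computed alike, in which one step leads at all, the same step leads; the parts of zero-point energy and of the step to free energy have opposite signs. With zero-point energy the first reaction's barrier changes by -5.5 and the second reaction's by -3.8 kcal/mol: the lower step is the first reaction's. On the tetrahydrofuran as drawn, O2-H2 sits in the hydroxyl group on C7, outside the ring. The drawings show eight bonds to hydrogen at the start of the first reaction and seven at the start of the second. Above 2,500 cm-1 the first reaction has eight modes in the reactant and seven at the saddle point, the second seven and seven; in both the first count equals the number of bonds to hydrogen atoms; O2-H2, the one bond to hydrogen that breaks in the first reaction, stands beside one such mode that is missing at its saddle point; the second reaction has no bond to hydrogen that breaks and keeps every such mode. The modes above 2,500 cm-1 move the first reaction's barrier by -5.8 and the second's by -0.3 kcal/mol: the first reaction's part is the lower; all other modes together move the first's by +0.3 and the second's by -3.5 kcal/mol. The zero-point step is the lower where a hydrogen is among the atoms whose bonds form or break, as in 79 of 100 pairs of this kind; here every pair of the kind is counted, whichever step leads, and only the two zero-point steps are compared. The modes above 2,500 cm-1 are the stretches of the bonds to hydrogen; in the first reaction the hydrogen whose bond breaks has no such stretch at the saddle point, and that stretch's zero-point energy comes off the barrier; all other modes together close again 3.8 kcal/mol of the gap of 5.5 kcal/mol that the modes above 2,500 cm-1 put between the two zero-point steps.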